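When the aryl group on a ketone carbon is exchanged, what becomes of the barrier for moving two hydrogens at once, and how do the bonds at the transition state stand? The 2-chlorophenyl member is drawn as `FC(F)[CH2:1][OH:5].FC(F)[C:4](c1ccccc1Cl)=[O:9]>>FC(F)[CH:1]=[O:5].FC(F)[C@@H:4](c1ccccc1Cl)[OH:9]`. The alcohol `[OH:5][CH2:1]C(F)F` passes H1 from C1 to C4 and H5 from O5 to O9. Two bonds form, H1-C4 and H5-O9, and two break, H1-C1 and O5-H5. C1-O5 rises to a double bond and C4-O9 drops to a single bond. The ketone of this member is `O=C(c1ccccc1Cl)C(F)F`; the 3,5-difluorophenyl member has `O=C(c1cc(F)cc(F)c1)C(F)F` in its place, with the same alcohol as partner.

The varied group therefore sits directly on C4, an atom that gains a bond in the step, and the rest of the system is identical. Three questions are open. What happens to the barrier? How do the bonds around each hydrogen stand at the saddle point? Where does the step end?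

For the energies, unless something else is named, barriers are counted from the separated molecules and given in electronic energy, in the gas phase, at ωB97M-V/def2-TZVP//B3LYP-D3(BJ)/def2-SVP. Within this pair, from the 3,5-difluorophenyl member to the 2-chlorophenyl member the barrier in electronic energy above the separated molecules at ωB97M-V/def2-TZVP//B3LYP-D3(BJ)/def2-SVP in the gas phase goes down by 1.9 kcal/mol, from 33.2 kcal/mol to 31.3 kcal/mol.

The transition states come next. For the measures of bond change, the bond orders are of Wiberg's kind, in the IAO basis and the charges are IAO charges, at B3LYP-D3(BJ)/def2-SVP. As to position along the path, the transition state is central in both members.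

The group stands on C4. The next bond to ask about is H1-C4, formed on that atom, and with it H1-C1, the bond that H1 leaves. Has the one come as far as the other? At the transition state of the 3,5-difluorophenyl member, H1-C1 and H1-C4 are about equally far along, and at the transition state of the 2-chlorophenyl member, H1-C1 and H1-C4 are about equally far along.

H5 moves at the other end of the ketone, onto O9, the atom joined to C4. Does H5-O9 keep pace with O5-H5? H5-O9 and O5-H5 are about equally far along at the transition state of the 3,5-difluorophenyl member, and at the transition state of the 2-chlorophenyl member, H5-O9 and O5-H5 are about equally far along.

How do the two hydrogens stand against each other in the 2-chlorophenyl member? In the calculation, H5-O9 and H1-C4 are about equally far along at the transition state of the 2-chlorophenyl member. Likewise, O5-H5 and H1-C4 are about equally far along at the transition state of the 2-chlorophenyl member, and O5-H5 and H1-C1 are about equally far along at the transition state of the 2-chlorophenyl member.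

Now the two members, set side by side. Across the reacting atoms, the two members are about the same in the share of its change in bond order that H1-C4 has made, the share of its change in bond order that H5-O9 has made, the share of its change in bond order that H1-C1 has made, the share of its change in bond order that O5-H5 has made, the charge on H1, the charge on C1, the charge on O5, the charge on H5, the charge on C4 and the charge on O9, all at the transition state.

Where does each step end, once the aldehyde and the new alcohol have separated? Computed for the two sides, the reaction energy in electronic energy between the separate, relaxed molecules of the two sides at ωB97M-V/def2-TZVP//B3LYP-D3(BJ)/def2-SVP in the gas phase for the 2-chlorophenyl member, 1.8 kcal/mol, is lower than that for the 3,5-difluorophenyl member, 5.2 kcal/mol.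

And the barriers at the level of the geometries? The barrier in electronic energy above the separated molecules at B3LYP-D3(BJ)/def2-SVP in the gas phase for the 2-chlorophenyl member, 20.7 kcal/mol, is lower than that for the 3,5-difluorophenyl member, 22.7 kcal/mol.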